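Take the reaction `N#CC[C:2]1=[CH:8][C@H:6](c2ccccc2)[S:4](=O)(=O)[CH2:3]1>>N#CC[C:2](/[CH:8]=[CH:6]/c1ccccc1)=[CH2:3].O=[S:4]=O` and name the bonds that have to break: C6-S4 and C3-S4. Those two bonds both end at S4, the sulfur atom. As drawn, from left to right, this step is a cheletropic loss of sulfur dioxide from a 3-sulfolene to a diene.

What is the reactant? It is a five-membered ring of C2, C8, C6, S4 and C3, with a double bond between C2 and C8 as drawn. Walk round it with me. S4 sits between C6 and C3 in the ring and carries two oxygen atoms, each doubly bonded. C3 is a methylene group with two hydrogens. C6 is a stereocentre, and it bears one hydrogen and a phenyl group. C8 bears one hydrogen. C2 bears no hydrogen; its substituent is a cyanomethyl group, a methylene group that ends in the cyano group.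

What has to be made, then? You find no new bond between atoms that were apart. Instead, C6-C8 rises to a double bond, C2-C3 rises to a double bond, and C8-C2 drops to a single bond. What do you have on the right-hand side? One product is sulfur dioxide, which is S4 with its two oxygen atoms. The other is an open-chain diene: C3 is now a terminal methylene, C2 keeps the cyanomethyl group, and C6 keeps its phenyl group on a double bond drawn trans.

Barriers from the reactant at its lowest located minimum, in electronic energy, in the gas phase, on geometries optimised at B3LYP-D3(BJ)/def2-SVP. This step's barrier reads 15.5 kcal/mol at B3LYP-D3(BJ)/def2-SVP and 19.3 kcal/mol at B3LYP-D3(BJ)/def2-TZVP, a move by +3.8 kcal/mol. For that change the class's median is +5.2 kcal/mol over 477 steps computed alike; eight of ten lie between +3.7 kcal/mol and +6.3 kcal/mol; this step lies inside that span. A next step of this class computed alike: its barrier at B3LYP-D3(BJ)/def2-SVP plus the class's median, give or take 1.5 kcal/mol, is what to expect at B3LYP-D3(BJ)/def2-TZVP: it held in eight of ten or more of these steps. Tried on this step: 20.7 kcal/mol expected, 19.3 kcal/mol found at B3LYP-D3(BJ)/def2-TZVP: off by 1.4 kcal/mol, inside the allowance. B3LYP-D3(BJ)/def2-TZVP puts this step's barrier too low: on the same geometries ωB97M-V/def2-TZVP gives 29.1 kcal/mol.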